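Let us start with what is on the board. The reactant is `CC(C)(C)O/[CH:2]=[CH:6]/[O:3][CH2:9]/[CH:5]=[CH:4]/C`. A tert-butoxy group sits on C2, and C2 is doubly bonded to C6. C6 carries the ether oxygen O3, and O3 is tied to the methylene carbon C9. C9 is joined to C5, C5 is doubly bonded to C4, and C4 bears a methyl group. The product is `CC(C)(C)O[C@@H:2]([C@H:4](C)[CH:5]=[CH2:9])[CH:6]=[O:3]`. Reading one drawing against the other, we see what has to happen. C2-C4 forms. O3-C9 breaks. C6-O3 rises to a double bond and gives the aldehyde. C9-C5 rises to a double bond and gives the terminal vinyl group. C2-C6 drops to a single bond, and so does C5-C4. The reacting atoms form a ring of six at the transition state, and its shape is a chair.

What would one say from the structures alone? The forecaster reasoned that the tert-butoxy group on C2 acts as a donor on the vinyl end. It thought that this donor would steady positive charge growing on the vinyl ether part as the carbon-oxygen bond stretches, so the barrier should come out below that of an unsubstituted parent; but that polarity is mistaken, since in a Claisen rearrangement the vinyl ether part becomes enolate-like and the allyl part carries the partial positive charge. The methyl group on C4 was expected to count for little. The forecaster argued that the donor and the ether oxygen would support an oxyallyl-like fragment, so the carbon-oxygen bond should change before the carbon-carbon bond. It pictured both bonds at intermediate values at the top, and it guessed a central transition state. It expected a single transition state with no hidden intermediate, a path in one stage.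

Now we walk the path, and we need our conventions: the level is B3LYP-D3(BJ)/def2-SVP in the gas phase and the energies are given in electronic energy, unless something else is named; a barrier is counted from the minimum at the reactant end of the path. For the bonds, the bond orders are of Wiberg's kind, in the IAO basis and the charges are IAO charges.

We look at the two ends of the six-atom ring on the reactant side of the stretch, where O3 meets C9 and where C2 faces C4: at 24% of the stretch of the path in which the bonds change the electronic energy at B3LYP-D3(BJ)/def2-SVP in the gas phase is 16.8 kcal/mol above the minimum at the reactant end of the path, with C2-C4 at 2.55 Å (bond order 0.12), O3-C9 at 1.75 Å (0.65).

Where is the top? The transition state lies at 41% of the stretch of the path in which the bonds change. The calculation has there a barrier of 20.5 kcal/mol in electronic energy above the minimum at the reactant end of the path at B3LYP-D3(BJ)/def2-SVP in the gas phase. Single-point energies on the same geometries yield a barrier of 27.0 kcal/mol in electronic energy above the minimum at the reactant end of the path at ωB97M-V/def2-TZVP//B3LYP-D3(BJ)/def2-SVP in the gas phase. On the height, the blind forecast of 26.0 kcal/mol for the barrier in electronic energy above the minimum at the reactant end of the path at B3LYP-D3(BJ)/def2-SVP in the gas phase lies 5.5 kcal/mol over the calculated value.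

How do the two bonds stand against each other at that top? At the transition state, C2-C4 is less advanced than O3-C9. We can also ask for the midpoint of each change. O3-C9 is half changed at 35% of the stretch of the path in which the bonds change, and C2-C4 is half changed at 59% of that stretch. Now the sequence. The blind forecast that O3-C9 would change before C2-C4 along the path holds: along the path C2-C4 lags behind O3-C9.

As for the place of the saddle point, the forecast that the transition state would be central holds: judged by how far the bond changes have come, the transition state is central.

Next we go to the product end and look at the same two atom pairs again, now with the aldehyde and the vinyl group in the drawing: at 98% of the stretch of the path in which the bonds change the electronic energy at B3LYP-D3(BJ)/def2-SVP in the gas phase is 4.2 kcal/mol below the minimum at the reactant end of the path, with C2-C4 at 1.68 Å (bond order 0.87), O3-C9 at 2.52 Å (0.03).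

What remains is the shape of the whole path. The blind forecast that the path would run in one stage holds: along the path the bonds change in one stage.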